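Student: What has to change, bond by bond, in `C[C:2]#[N+:3][N-:1][C:7](c1ccccc1)=[C:8](C)[CH3:9]>>C/[CH:2]=[N:3]/[N:1]=[C:7](/c1ccccc1)[C:8](C)=[CH2:9]`?

Tutor: H9-C2 has to be made, and H9-C9 has to be broken. As drawn, from left to right, this step is a [1,6] shift of hydrogen from a methyl group, cis to the dipole on the far carbon of the vinyl group, to the nitrile carbon of an N-vinyl nitrile imine, giving an azine. This shift is one of two rival steps of this nitrile imine, and this calculation does not show it to beat the other, ring closure to a 4H-pyrazole.

On the left stands the nitrile imine, a molecule with two formal charges: N3 carries the plus and N1 the minus. N3-C2 is drawn as a triple bond, and C2 carries a methyl group and no hydrogen. C7 bears a phenyl ring, and C8-C7 is drawn as a double bond. C8 holds two methyl groups; C9 is the carbon of one of them, and H9 is one of its three hydrogens.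

On the right stands the azine, with no formal charge on either nitrogen. C2 now bears the former H9 next to its methyl group, and N3-C2 is drawn as a double bond. C7-N1 rises to a double bond. C8-C7 drops to a single bond. C9-C8 rises to a double bond, and C9 is a methylene end with two hydrogens.

The class is one in which one molecule becomes another; each reaction energy is the difference between the reactant and the product, each at its lowest located minimum: what the product side has, less what the reactant side has; geometries, harmonic frequencies and energies are all computed at B3LYP-D3(BJ)/def2-SVP in the gas phase; for the free energies every species is an ideal gas at 1 atm and 298.15 K; the entropy term is minus the temperature times the change of entropy, product side less reactant side, a plus sign for entropy lost. A correction of +1.3 kcal/mol leads from this step's reaction energy of -21.0 kcal/mol in electronic energy to -19.7 kcal/mol in free energy. The entropy term, taken alone, is +1.2 kcal/mol: the number of molecules does not change, so translation stays and most of rotation too; zero-point energy and thermal enthalpy account for the other +0.1 kcal/mol of the correction. Leaving the class aside and counting all 17,607 computed steps in which one molecule becomes another, none larger than 26 non-hydrogen atoms, the corrections have +0.1 kcal/mol as their median, and four in five of them lie from -1.6 kcal/mol to +3.1 kcal/mol; a step of an unknown class can go by the rule by the count of molecules: its electronic reaction energy alone, with a margin of 3.0 kcal/mol. In this class by itself 99 steps are counted: a median correction of +1.4 kcal/mol, with four in five from +0.6 kcal/mol to +2.5 kcal/mol; the step told here stands inside that range. The class's own rule puts the reaction energy in free energy of a further step of the class at its electronic reaction energy plus 1.4 kcal/mol, margin 1.1 kcal/mol, the greatest distance from the median inside that range; at least four in five of the counted steps lie within it; a margin here is on the correction alone, not on the reaction energy's own accuracy; the class's margin, 1.1 kcal/mol, is more than half of its median correction's 1.4 kcal/mol: the class's rule tells the sign of the correction rather than its size. On this step the rule by the count of molecules adds nothing: -21.0 kcal/mol against -19.7 kcal/mol computed, 1.3 kcal/mol apart, inside the count's margin of 3.0 kcal/mol. By the class's rule the estimate is -21.0 kcal/mol plus 1.4 kcal/mol, or -19.6 kcal/mol: a gap of 0.1 kcal/mol to the computed -19.7 kcal/mol, inside that rule's margin of 1.1 kcal/mol; on this step the class's rule is the closer of the two.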